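Which groups sit on the reacting atoms as drawn in `C[N-:9][N+:7]#[C:5]C(F)(F)F.CCS(=O)(=O)[C:3]#[N:8]>>CCS(=O)(=O)[c:3]1[n:9](C)[n:7][c:5](C(F)(F)F)[n:8]1`? The molecule `C[N-:9][N+:7]#[C:5]C(F)(F)F` offers a chain of three reacting atoms: N9, N7 and C5. N9 carries a methyl group and the negative formal charge. N7 carries the positive formal charge and no substituent, and it stands between N9 and C5, joined to C5 by a triple bond. C5 carries a trifluoromethyl group, whose carbon holds three fluorine atoms.

What does the other molecule bring? The molecule `CCS(=O)(=O)[C:3]#[N:8]` offers two reacting atoms, C3 and N8, joined by a triple bond. C3 carries an ethylsulfonyl group, attached through its sulfur atom, and that sulfur also holds two oxygen atoms and an ethyl group. N8 stands at the end of the molecule, with no substituent and no formal charge.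

What kind of step joins these two molecules? The step drawn here, read from left to right, is a 1,3-dipolar cycloaddition of a nitrile imine to a nitrile.

Which bonds form? Two new bonds form, and each runs from one molecule to the other. C5-N8 forms, joining the carbon that bears the trifluoromethyl group to the unsubstituted nitrogen of the nitrile. N9-C3 forms, joining the nitrogen that bears the methyl group to the carbon that bears the ethylsulfonyl group.

What happens to the bonds already present? Nothing breaks in this step as drawn. C5-N7, a triple bond in the nitrile imine, drops to a double bond. N8-C3, a triple bond in the nitrile, drops to a double bond. N7-N9 is drawn as a single bond on both sides.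

Where does each group stand in the product? The molecule `CCS(=O)(=O)[c:3]1[n:9](C)[n:7][c:5](C(F)(F)F)[n:8]1` holds C3, N9, N7, C5 and N8 in one triazole ring. Going round it, C3 is bonded to N9, N9 to N7, N7 to C5, C5 to N8, and N8 back to C3. Each group stays on its atom: the methyl group on N9, the trifluoromethyl group on C5, the ethylsulfonyl group on C3. The methyl group and the ethylsulfonyl group now stand on neighbouring ring atoms. C5 lies between N7 and N8, and these two nitrogens carry no substituent. The product is drawn with no formal charges.

At B3LYP-D3(BJ)/def2-SVP in the gas phase: electronic energies, counted from the complex of the two partners; a bond's progress is the share made of its change in Wiberg bond order between the path's two ends. The step has a barrier of 5.4 kcal/mol and a reaction energy of -88.9 kcal/mol. At the saddle point C5-N8 measures 2.33 Å (bond order 0.19) and N9-C3 measures 2.17 Å (bond order 0.24). On the mean the two forming bonds have come 15% of their way at the saddle point; the 47 steps of its class computed alike show a median of 17%, eight of ten between 15% and 18%: this step lies at the lower edge of that span, within a point of its end. Up to a reaction energy of -78.0 kcal/mol, their median, these steps make up the more downhill half, with saddle points at a median of 17%; the other half at 17%: within a point of each other: in this class the two halves do not part; this step is of the more downhill half. Three classes, computed alike and ordered by their median reaction energies, each with that median and, behind it, the median of how far the bonds have come at its saddle points: this step's class, 47 steps: -78.0 kcal/mol, 17%; a hetero-Diels-Alder reaction of a heterodiene with an alkene, 153 steps: -28.7 kcal/mol, 36%; a cheletropic loss of carbon monoxide from a cyclic ketone to a diene, 386 steps: +28.9 kcal/mol, 58%. In this step's class the bonds have come within 2 points of the class's median in eight of ten or more of the steps: so much to allow for on a next step of the class.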